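`O=[C:3]1[CH2:2][CH:8]=[C:5](Cl)[C@H:9](c2ccccc2)[O:7]1>>O=[C:3]=[O:7].Cl/[C:5]([CH:8]=[CH2:2])=[CH:9]\c1ccccc1`

`O=[C:3]1[CH2:2][CH:8]=[C:5](c2ncco2)[C@H:9](c2ccccc2)[O:7]1>>O=[C:3]=[O:7].c1ccc(/[CH:9]=[C:5](\c2ncco2)[CH:8]=[CH2:2])cc1`

Taken from left to right as drawn, the one reaction is a retro-hetero-Diels-Alder loss of carbon dioxide from a 3,6-dihydro-2-pyranone to a diene and so is the other.

Same in the chloro member and the oxazol-2-yl member: a six-membered ring of C3, C2, C8, C5, C9 and O7, with a carbonyl oxygen on C3 and a phenyl group on C9. That ring molecule is the entire left-hand side in each case. The right-hand side has two molecules: carbon dioxide, made of C3, O7 and the carbonyl oxygen, and an open-chain diene with the carbon chain C2, C8, C5, C9, which has a methylene end at C2 and the phenyl group at C9.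

For both members, the bond changes read the same. Two ring bonds break, C2-C3 and C9-O7, so the ring is open on the right-hand side. C2-C8 rises to a double bond, C5-C9 rises to a double bond, and O7-C3 rises to a double bond. C8-C5 drops to a single bond.

The one changed group is on C5: a chlorine atom in the chloro member, an oxazol-2-yl ring in the oxazol-2-yl member. On the left-hand side it sits on a ring carbon of the C8-C5 double bond, next to C9, the carbon holding O7. On the right-hand side it sits on C5 as an inner carbon of the diene, between C8 and C9. Neither broken bond touches C5, but C9 next door holds one of them.

One definition serves both members: right-hand side less left-hand side, taken between the separate, relaxed molecules of the two sides; the four numbers rest on the structures optimised at B3LYP-D3(BJ)/def2-SVP; neither the kind of energy nor the medium changes: each number is an electronic reaction energy in the gas phase; reaction energies are ranked with their signs, the more negative being the lower, and not ranked at 1.0 kcal/mol or less apart.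

The chloro member has a reaction energy of -2.1 kcal/mol at B3LYP-D3(BJ)/def2-SVP, the oxazol-2-yl member one of 5.1 kcal/mol, so that the chloro member lies 7.2 kcal/mol lower.

For the reaction energy at B3LYP-D3(BJ)/def2-TZVP the calculation returns -8.2 kcal/mol for the chloro member and -1.9 kcal/mol for the oxazol-2-yl member: the chloro member is lower in reaction energy by 6.3 kcal/mol.

The difference, the oxazol-2-yl member's reaction energy less the chloro member's, is itself a reaction energy: that of a formal exchange, the oxazol-2-yl member's reaction run forwards and the chloro member's run backwards.

From B3LYP-D3(BJ)/def2-SVP to B3LYP-D3(BJ)/def2-TZVP, -6.1 kcal/mol is the shift of the chloro member's reaction energy and -7.0 kcal/mol that of the oxazol-2-yl member's; the difference reads +7.2 kcal/mol at B3LYP-D3(BJ)/def2-SVP and +6.3 kcal/mol at B3LYP-D3(BJ)/def2-TZVP and so changes by 0.9 kcal/mol.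

Within the class (387 counted pairs from 306 reactions), a pair's difference changes by a median of 0.3 kcal/mol, against 6.6 kcal/mol for a reaction energy alone, both as sizes; in eight pairs out of ten the change is 0.8 kcal/mol or less; a lower member can be named at B3LYP-D3(BJ)/def2-SVP in 285 pairs: at B3LYP-D3(BJ)/def2-TZVP the same member is lower in 259, the other in none, and the call is too close in 26; this pair was itself counted.

If a further pair from the class is to be judged, no correction is applied: the difference at B3LYP-D3(BJ)/def2-SVP is taken over at B3LYP-D3(BJ)/def2-TZVP, and eight times out of ten that misses by 0.8 kcal/mol or less; the ranking is kept in 259 of 285 ranked pairs; single reaction energies are shifted at least twice as much, 6.6 kcal/mol against 0.3 kcal/mol in the median; agreement between the two settings is counted; the accuracy of either level is a separate matter.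

In this pair the difference changes by 0.9 kcal/mol, outside the rule's 0.8 kcal/mol; the ranking is the same both times: the chloro member lies lower at B3LYP-D3(BJ)/def2-SVP and at B3LYP-D3(BJ)/def2-TZVP.

How often such an estimate holds was counted on some computed cases of the class; for further cases it may hold less often.

B3LYP-D3(BJ)/def2-TZVP puts the reaction energies too low: on the same geometries ωB97M-V/def2-TZVP gives +0.6 kcal/mol for the chloro member and +5.2 kcal/mol for the oxazol-2-yl member. In electronic energy the step for the oxazol-2-yl member is therefore uphill, not downhill.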